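I read the groups off the drawing: `C/C(O)=C(C)\N=[CH:3]\[NH2:5]>>C/C(O)=C(/C)N=[C:3]=[NH:5].[H][H]`. C3 carries H3 and N5, and it has a double bond to the other nitrogen. That nitrogen carries a carbon with a methyl group. This carbon is double-bonded to a carbon with a methyl group and a hydroxyl group. N5 carries H5 and one more hydrogen. So I can name the changes. C3-H3 breaks. N5-H5 breaks. H5-H3 forms. N5-C3 gains double-bond character. The other hydrogen stays on N5. H3 and H5 leave as one molecule. In the product C3 stands between two double bonds to nitrogen. The reacting atoms form a ring of four atoms.

The forecaster reasoned that the cumulated product would be less stable than the conjugated reactant, so the step should cost energy and the transition state should be late. It judged that the ring of four atoms and the lost conjugation would add to that cost in the barrier. It reasoned that C3-H3 would be the weaker bond and that H3 would have to move toward H5, so C3-H3 should change before H5-H3. It reasoned that N5-H5 and H5-H3 would finish their changes together on the descent, so the path should run in one stage.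

I fix my terms and then follow the path from the reactant end. Unless something else is named, an energy here is an electronic energy at B3LYP-D3(BJ)/def2-SVP in the gas phase, and a barrier is counted from the minimum at the reactant end of the path. The bond orders are of Wiberg's kind, in the IAO basis and the charges are IAO charges.

My eye goes to H3 and H5. At 1% of the stretch of the path in which the bonds change the electronic energy at B3LYP-D3(BJ)/def2-SVP in the gas phase is 35.2 kcal/mol above the minimum at the reactant end of the path, with H5-H3 at 1.71 Å (bond order 0.00), C3-H3 at 1.28 Å (0.80), N5-H5 at 1.01 Å (0.88).

Where does the transition state lie? The transition state lies at 51% of the stretch of the path in which the bonds change. As for its place, the blind forecast that the transition state would be late does not hold: judged by how far the bond changes have come, the transition state is central. The calculation gives a barrier in electronic energy above the minimum at the reactant end of the path at B3LYP-D3(BJ)/def2-SVP in the gas phase that comes to 87.9 kcal/mol. Beside it stands a barrier in electronic energy above the minimum at the reactant end of the path at ωB97M-V/def2-TZVP//B3LYP-D3(BJ)/def2-SVP in the gas phase that comes to 95.7 kcal/mol. The blind forecast of 80.0 kcal/mol for the barrier in electronic energy above the minimum at the reactant end of the path at B3LYP-D3(BJ)/def2-SVP in the gas phase came out 7.9 kcal/mol too low.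

Do the bonds change together or one after the other? C3-H3 reaches half of its change at 39% of the stretch of the path in which the bonds change. N5-H5 reaches half of its change at 49% of that stretch. H5-H3 reaches half of its change at 59% of that stretch. At the transition state, C3-H3 is further along than H5-H3, and at the transition state, N5-H5 is further along than H5-H3. On the sequence, the blind forecast that C3-H3 would change before H5-H3 along the path has the numbers leaning in its favour: they put C3-H3 ahead, though not by enough on every measure for a firm call. The forecast that the path would run in one stage holds: the path has a single stage.

Then H5-H3 again, with C3-H3 and N5-H5 beside it. At 96% of the stretch of the path in which the bonds change the electronic energy at B3LYP-D3(BJ)/def2-SVP in the gas phase is 56.6 kcal/mol above the minimum at the reactant end of the path, with H5-H3 at 0.76 Å (bond order 0.88), C3-H3 at 2.04 Å (0.02), N5-H5 at 1.77 Å (0.05). At 96% of that stretch the path is not yet at its end: the energy there lies 26.6 kcal/mol above the minimum at the product end of the path. The step has a reaction energy of 30.0 kcal/mol in electronic energy between the minima at the two ends of the path at B3LYP-D3(BJ)/def2-SVP in the gas phase.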